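`[H]/N=[CH:5]\[C:4](=C)/[N:11]=[C:6](\C)CN>>[H]/N=[CH:5]\[N+:11]([C-:4]=C)=[C:6](\C)CN` is the first reaction, and `C[c:1]1cc(N)[cH:12][nH:2]1>>C[C:1]1=CC(N)=[C-:12][NH2+:2]1` is the second. Which of the two has the higher barrier, the shift of an imine carbon from carbon to nitrogen in an open chain or the shift of a hydrogen from carbon to nitrogen in a pyrrole ring, and is the gap between them the same in electronic energy and in the final free energy?

The starting material of the first reaction, `[H]/N=[CH:5]\[C:4](=C)/[N:11]=[C:6](\C)CN`, is an open chain from end to end. At one end sits an imine whose nitrogen carries a hydrogen and whose carbon, C5, carries a hydrogen too. C5 is joined by a single bond to C4. C4 is the branching point of the chain: it holds a double bond to a terminal methylene group and a single bond to the nitrogen N11. N11 is doubly bonded to C6, the carbon of a second imine. C6 carries a methyl group and an aminomethyl group, a methylene with a primary amine on it. At the start N11 has two neighbours, C4 and C6.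

In this chain C5-N11 forms and C4-C5 breaks. The imine end, C5 with its hydrogen and its nitrogen, leaves C4 and lands on the atom next door, N11. It is a carbon group that travels. In the product, `[H]/N=[CH:5]\[N+:11]([C-:4]=C)=[C:6](\C)CN`, N11 has three neighbours, C4, C5 and C6, keeps its double bond to C6 as drawn and bears a formal positive charge. C4 is left with N11 and the methylene double bond, and it bears a formal negative charge. The two charges sit on atoms bonded to each other, and the molecule remains neutral overall. Every hydrogen stays on the atom where it began. There are eleven bonds to hydrogen: one on the imine nitrogen, one on C5, two on the terminal methylene, three on the methyl group, two on the chain methylene and two on the amine.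

The starting material of the second reaction, `C[c:1]1cc(N)[cH:12][nH:2]1`, is a pyrrole. The ring has five atoms, four carbons and one nitrogen. The nitrogen, N2, carries a hydrogen. On one side of N2 stands C1, which carries a methyl group; on the other side stands C12, which carries the hydrogen H12. The ring carbon beyond C12 carries a primary amino group, and the remaining ring carbon, between that one and C1, carries a hydrogen. Here N2-H12 forms and C12-H12 breaks. H12 steps from C12 to the neighbouring ring atom N2. In the product, `C[C:1]1=CC(N)=[C-:12][NH2+:2]1`, N2 carries two hydrogens and a formal positive charge, while C12 carries none and bears a formal negative charge. The ring is now drawn with two localised double bonds, one from C1 to the next carbon and one from the amino-bearing carbon to C12. The ring stays closed, and the methyl and amino groups are untouched. At the start there are eight bonds to hydrogen: three on the methyl group, two on the amino group, one on the ring carbon, one on C12 and one on N2.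

The drawings show what the two have in common. In each, one group travels from a carbon to the nitrogen bonded to that carbon, one bond forms and one breaks, and a neutral molecule ends with a positive nitrogen next to a negative carbon. They also show where the two part. One molecule is a chain with two imines and an alkene, the other a ring with a methyl and an amino group. The nitrogen that receives the group carries a hydrogen in the ring and none in the chain. The traveller is a carbon group in the chain and a hydrogen in the ring. Read off the drawings, one or more of the bonds that form or break in the second reaction end at a hydrogen atom, in the first reaction none does; both start from one molecule and end as one.

The level is ωB97M-V/def2-TZVP on geometries from B3LYP-D3(BJ)/def2-SVP in the gas phase throughout; each barrier is counted from the minimum at the reactant end of the path. A frequency calculation at B3LYP-D3(BJ)/def2-SVP gives the zero-point and thermal terms; the temperature is 298.15 K. The barrier of the first reaction, kind by kind, in kcal/mol: 80.2 (electronic energy), 78.1 (with zero-point energy), 77.8 (enthalpy), 78.9 (free energy, harmonic, 1 atm), 78.5 (free energy, low modes after Grimme, 1 M). The second reaction's barrier in kcal/mol: electronic energy 84.9; with zero-point energy 81.7; enthalpy 81.6; free energy (harmonic, 1 atm) 82.0; free energy (low modes after Grimme, 1 M) 81.9. A move of the standard state from 1 atm to 1 M changes neither free-energy barrier: one species goes in and one saddle point comes out in each reaction. Apart from the standard state, the last step moves the first reaction's barrier by -0.4 and the second's by -0.1 kcal/mol: the low modes' treatment after Grimme.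

For the carbon shift in the chain and the hydrogen shift in the ring, the calculation finds that in electronic energy the second reaction's barrier is the higher by 4.7 kcal/mol, in free energy (low modes after Grimme, 1 M) by 3.4 kcal/mol: the gap has shrunk by 1.3 kcal/mol. Where the travelling atom is the carbon C5, -2.1 kcal/mol is the first reaction's zero-point step; the 5,257 reactions from one molecule with no hydrogen among the atoms whose bonds form or break have a median of -1.9, with the first tenth at -3.3 and the last at -0.8 kcal/mol: it lies between the two tenths. In the ring, where H12 travels from C12 to N2, -3.2 kcal/mol is the second reaction's zero-point step; the 624 reactions from one molecule, where a hydrogen goes from carbon to nitrogen, have a median of -3.9, with the first tenth at -4.9 and the last at -3.1 kcal/mol: it lies between the two tenths. Between the chain and the ring, adding zero-point energy moves the second reaction's barrier by -3.2 and the first reaction's by -2.1 kcal/mol: the second reaction's step is the lower by 1.1 kcal/mol. Turning to the bonds to hydrogen counted off the drawings, the first reaction has eleven modes above 2,500 cm-1 in the reactant and eleven at the saddle point; the second has eight and seven; in both the first count equals the number of bonds to hydrogen atoms. With C12-H12 the breaking bond of the ring, the modes above 2,500 cm-1 move the first reaction's barrier by 0.0 and the second's by -4.9 kcal/mol: the second reaction's part is the lower by 4.9 kcal/mol; all other modes together move the first's by -2.1 and the second's by +1.7 kcal/mol. For a pair made of a carbon shift and a hydrogen shift, the zero-point step is the lower where a hydrogen is among the atoms whose bonds form or break, as in 79 of 100 pairs of this kind. In the second reaction the bond to hydrogen that is being broken has lost its stiff stretch at the saddle point: that motion has become the way over the barrier; half a quantum of a stretch near 3,000 cm-1, some 4 kcal/mol, is no longer there to be paid.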